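`C[OH:5].C=[C:3](N)[CH2:1]C`

Start with what hangs on the reacting atoms. C3 carries an amino group and a double bond out to a terminal methylene, and it is joined to C1. C1 is the methylene of an ethyl group, so a methyl group sits next door on C1. In methanol, O5 carries a methyl group and H5. The reaction as drawn is `C[OH:5].C=[C:3](N)[CH2:1]C>>C[CH3:1].C=[C:3](N)[O:5]C`. Reading across, C1-C3 breaks and O5-H5 breaks, while C1-H5 forms and C3-O5 forms. The amino group and the double bond stay where they are on C3, and the methoxy group takes the place of the ethyl group. At the transition state, the reacting atoms C1, C3, O5 and H5 form a ring of four atoms.

The forecaster reasoned that a strong carbon-carbon bond and a strong oxygen-hydrogen bond would both have to be largely broken before the new bonds were complete. It expected no help from a metal or an ionic centre. The forecaster judged that the amino group would do little to lower the barrier. It reasoned that the exchange would trade one strong pair of bonds for another, so the transition state should sit roughly midway. The forecaster expected the heavy atoms to move ahead of the hydrogen. C1-C3 should change before C1-H5, and H5 would swing over from O5 to C1 in a separate later phase. That would make a path in two stages.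

For the numbers from here on, unless something else is named, an energy here is an electronic energy at B3LYP-D3(BJ)/def2-SVP in the gas phase, and a barrier is counted from the complex of the two partners. By bond order is meant the Wiberg bond order in the IAO basis, by charge the IAO charge.

Where along the path does the transition state stand? The transition state comes at 40% of the stretch of the path in which the bonds change. Look at H5 and C3 there: at 40% of the stretch of the path in which the bonds change the electronic energy at B3LYP-D3(BJ)/def2-SVP in the gas phase is 93.1 kcal/mol above the complex of the two partners, with C1-H5 at 1.26 Å (bond order 0.50), C3-O5 at 2.11 Å (0.23), O5-H5 at 1.46 Å (0.21), C1-C3 at 2.18 Å (0.28). The climb comes out as a 99.4 kcal/mol barrier in electronic energy above the complex of the two partners at ωB97M-V/def2-TZVP//B3LYP-D3(BJ)/def2-SVP in the gas phase. The path's own figure is a 93.1 kcal/mol barrier in electronic energy above the complex of the two partners at B3LYP-D3(BJ)/def2-SVP in the gas phase. The blind forecast of 68.0 kcal/mol for the barrier in electronic energy above the complex of the two partners at B3LYP-D3(BJ)/def2-SVP in the gas phase came out 25.1 kcal/mol too low.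

Its position next. The blind forecast that the transition state would be central holds: judged by how far the bond changes have come at the transition state, 55% on average (under 40% early, over 60% late), the transition state is central; the per cent of the stretch says where it lies on the way, which is another measure.

Do the four bonds change together or one after the other? Along the path C3-O5 lags behind C1-C3. C1-C3 reaches half of its change at 33% of the stretch of the path in which the bonds change, and C3-O5 reaches half of its change at 66% of that stretch. The blind forecast that C1-C3 would change before C1-H5 along the path has the numbers leaning in its favour: they put C1-C3 ahead, though not by enough on every measure for a firm call. On the shape of the path, the forecast that the path would run in two stages does not hold: along the path the bonds change in one stage.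

Keep an eye on C3-O5 as the path goes on: at 98% of the stretch of the path in which the bonds change the electronic energy at B3LYP-D3(BJ)/def2-SVP in the gas phase is 34.3 kcal/mol above the complex of the two partners, with C1-H5 at 1.07 Å (bond order 0.92), C3-O5 at 1.56 Å (0.89), O5-H5 at 1.93 Å (0.02), C1-C3 at 2.71 Å (0.01). At 98% of that stretch the path is not yet at its end: the energy there lies 32.7 kcal/mol above the minimum at the product end of the path. The calculation gives a 1.6 kcal/mol reaction energy in electronic energy between the minima at the two ends of the path at B3LYP-D3(BJ)/def2-SVP in the gas phase.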